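In the drawing `COc1cccc([C-:8]([CH:4]=[CH2:3])[N+:2]#[C:5]C)c1>>COc1cccc([C:8]2=[CH:4][CH2:3][C:5](C)=[N:2]2)c1`, three groups stand on the reacting atoms: a phenyl ring with a methoxy group meta to its point of attachment sits on C8, a vinyl group made up of C4 and C3 sits on C8 as well, and a methyl group sits on C5. The step drawn here, read from left to right, is a 1,5-electrocyclisation of a C-vinyl nitrile ylide. In the reactant, C8 carries the formal negative charge and has three neighbours: the aryl ring, C4 and N2. N2 carries the formal positive charge and is triply bonded to C5. C5 bears the methyl group and no hydrogen. C4 bears one hydrogen, and C3, the methylene end of the vinyl group, bears two. Read along the chain, the five atoms run C3, C4, C8, N2, C5, with C3 and C5 at its two ends. C5-C3 forms, and it is the one new bond of the step. C4-C3 drops to a single bond. C8-C4 rises to a double bond. C5-N2, drawn triple in the reactant, is drawn double in the product. C8 and N2 are joined by a bond drawn single on both sides of the arrow. No atom leaves, and each carbon keeps its hydrogens. The aryl ring, its methoxy group and the methyl group take part in none of the drawn bond changes. What is new in the product, which carries no formal charges, is a five-membered ring of four carbons and one nitrogen, in which C3 is a ring methylene joining C4 to C5. On geometries from B3LYP-D3(BJ)/def2-SVP throughout: electronic energies in the gas phase, with barriers from the reactant at its lowest located minimum. From B3LYP-D3(BJ)/def2-SVP to ωB97M-V/def2-TZVP this step's barrier goes from 11.7 kcal/mol to 9.0 kcal/mol: by -2.7 kcal/mol. For that change the class's median is -2.7 kcal/mol over 66 steps computed alike; eight of ten lie between -3.4 kcal/mol and -2.2 kcal/mol; this step lies inside that span. The barrier at B3LYP-D3(BJ)/def2-SVP with the class's median added came within 0.7 kcal/mol of the barrier at ωB97M-V/def2-TZVP in eight of ten or more of these steps: allow for as much on a next step of the class. On this step itself 11.7 kcal/mol with the median added gives 9.0 kcal/mol, 0.0 kcal/mol from the 9.0 kcal/mol at ωB97M-V/def2-TZVP: within that allowance; taken as it is, the barrier at B3LYP-D3(BJ)/def2-SVP misses that at ωB97M-V/def2-TZVP by 2.7 kcal/mol; this step is one of the 66 steps counted.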